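In `C/[CH:5]=[CH:2]/[CH:4]=[CH:9]/c1ccccc1.N#C[C:3]#[CH:1]>>C[C@@H:5]1[CH:2]=[CH:4][C@H:9](c2ccccc2)[C:3](C#N)=[CH:1]1`, a methyl group sits on C5 and a phenyl group on C9, the two ends of the chain that runs through C2 and C4, while a cyano group sits on C3 of the triple bond, whose other carbon, C1, bears hydrogen. C5-C1 and C9-C3 form, and a six-membered ring closes. C2-C4 rises to a double bond, C5-C2 and C4-C9 drop to single bonds, and C1-C3 drops to a double bond. The step drawn here, read from left to right, is a Diels-Alder reaction with an alkyne as the dienophile.

The forecaster reasoned that the methyl and phenyl ends should raise the highest filled orbital of the diene. The cyano group should lower the lowest empty orbital of the alkyne, and that should narrow the frontier gap and ease the barrier. Against this, the diene would have to adopt its s-cis conformation, and the stiff triple bond should resist the change. On balance the forecaster expected a barrier below that of the same step without such substituents. For the energy of the whole step, the forecaster reasoned that two sigma bonds gained for two pi bonds should release energy. Loss of the conjugation between diene and phenyl ring should offset part of that.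

What follows is electronic energy at ωB97M-V/def2-TZVP on geometries from B3LYP-D3(BJ)/def2-SVP in the gas phase, with each barrier counted from the separated molecules, wherever nothing else is named. The calculation places the saddle point at an 18.7 kcal/mol barrier at ωB97M-V/def2-TZVP//B3LYP-D3(BJ)/def2-SVP in the gas phase, in electronic energy, above the separated molecules. The blind forecast of 22.0 kcal/mol for the barrier in electronic energy above the separated molecules at ωB97M-V/def2-TZVP//B3LYP-D3(BJ)/def2-SVP in the gas phase turned out 3.3 kcal/mol too high.

Zero-point energy is the vibrational energy that a molecule keeps even in its lowest state. That correction leads to a 19.7 kcal/mol barrier at ωB97M-V/def2-TZVP//B3LYP-D3(BJ)/def2-SVP in the gas phase, in electronic energy with zero-point energy, above the separated molecules. Thermal terms then bring a 19.0 kcal/mol barrier at ωB97M-V/def2-TZVP//B3LYP-D3(BJ)/def2-SVP in the gas phase, in enthalpy, above the separated molecules. Next in the series stands a 31.2 kcal/mol barrier at ωB97M-V/def2-TZVP//B3LYP-D3(BJ)/def2-SVP in the gas phase, in free energy (harmonic, 1 atm), above the separated molecules. A different treatment of the low modes yields a 31.7 kcal/mol barrier at ωB97M-V/def2-TZVP//B3LYP-D3(BJ)/def2-SVP in the gas phase, in free energy (low modes after Grimme, 1 atm), above the separated molecules. A change of standard state then leads to a 29.3 kcal/mol barrier at ωB97M-V/def2-TZVP//B3LYP-D3(BJ)/def2-SVP in the gas phase, in free energy (harmonic, 1 M), above the separated molecules. Its counterpart for the other treatment of the low modes is a 29.8 kcal/mol barrier at ωB97M-V/def2-TZVP//B3LYP-D3(BJ)/def2-SVP in the gas phase, in free energy (low modes after Grimme, 1 M), above the separated molecules.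

The path ends with a -63.2 kcal/mol reaction energy at ωB97M-V/def2-TZVP//B3LYP-D3(BJ)/def2-SVP in the gas phase, in electronic energy, between the minima at the two ends of the path. The separated molecules show a -63.2 kcal/mol reaction energy at ωB97M-V/def2-TZVP//B3LYP-D3(BJ)/def2-SVP in the gas phase, in electronic energy, between the separate, relaxed molecules of the two sides. The geometry method itself gives a -58.6 kcal/mol reaction energy at B3LYP-D3(BJ)/def2-SVP in the gas phase, in electronic energy, between the minima at the two ends of the path. As for the energy of the whole step, the blind forecast of -48.0 kcal/mol for the reaction energy in electronic energy between the separate, relaxed molecules of the two sides at ωB97M-V/def2-TZVP//B3LYP-D3(BJ)/def2-SVP in the gas phase turned out 15.2 kcal/mol too high.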